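Which bonds have to be made and broken in `C/[N:4]=[N+:5](\C)[N-:7]C(=O)C(F)(F)F.CC(=O)[C:9]#[CH:1]>>CC(=O)[C:9]1=[CH:1][N:4](C)[N:5](C)[N:7]1C(=O)C(F)(F)F`? As drawn, from left to right, this step is a 1,3-dipolar cycloaddition of an azimine to an alkyne. Two bonds have to be made, N4-C1 and N7-C9, and none has to be broken outright. N4-N5 drops to a single bond, and C1-C9 drops to a double bond. N5-N7 is drawn as a single bond on both sides of the arrow.

What does the azimine bring to these bonds? In `C/[N:4]=[N+:5](\C)[N-:7]C(=O)C(F)(F)F` three nitrogen atoms form a chain. N4, at one end, carries a methyl group and the double bond to N5. N5, the middle atom, carries a second methyl group and the formal positive charge. N7, at the other end, carries the formal negative charge and a trifluoroacetyl group, attached through its carbonyl carbon.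

And what does the alkyne bring? `CC(=O)[C:9]#[CH:1]` is a terminal alkyne. C1 carries one hydrogen and the triple bond to C9. C9 carries an acetyl group, also attached through its carbonyl carbon.

Which end of the chain meets which carbon? As drawn, N4, with its methyl group, bonds to C1, the carbon with the hydrogen. N7, with its trifluoroacetyl group, bonds to C9, the carbon with the acetyl group.

What is new in the product? `CC(=O)[C:9]1=[CH:1][N:4](C)[N:5](C)[N:7]1C(=O)C(F)(F)F` has a five-membered ring of N4, N5, N7, C9 and C1, with a double bond between the two carbons. The formal charges are gone, and each of the three nitrogen atoms now bears three single bonds, with the two acyl groups on neighbouring ring atoms.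

Counted from the complex of the two partners: electronic energies, gas phase, geometries from B3LYP-D3(BJ)/def2-SVP throughout. The two molecules first bind to a complex that lies 12.7 kcal/mol below them at B3LYP-D3(BJ)/def2-SVP; from the separated molecules the saddle point stands at 1.2 kcal/mol: the barriers here count from the complex, where the climb starts. The depth of the complex is no sharp number here: in a double-zeta basis close partners borrow each other's basis functions, and that lowers both the complex and the transition state by a few kcal/mol against the separated molecules.

Between B3LYP-D3(BJ)/def2-SVP and ωB97M-V/def2-TZVP this step's barrier moves by +3.5 kcal/mol: from 13.9 kcal/mol to 17.4 kcal/mol. Its class, 304 steps computed alike, has a median of +3.1 kcal/mol for that change, with eight of ten from +1.9 kcal/mol to +4.6 kcal/mol: this step lies inside that span. What to allow for on a next step of this class computed alike: 1.5 kcal/mol around the barrier at B3LYP-D3(BJ)/def2-SVP with the class's median added, as in eight of ten or more of these steps. For this step the sum is 17.0 kcal/mol and the barrier at ωB97M-V/def2-TZVP 17.4 kcal/mol: 0.4 kcal/mol apart, within the allowance; taken as it is, the barrier at B3LYP-D3(BJ)/def2-SVP misses that at ωB97M-V/def2-TZVP by 3.5 kcal/mol; this step is itself among the 304 steps counted.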